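Across `CC(=O)[C:8]#[N+:9][O-:7].c1csc([CH:2]=[O:3])c1>>CC(=O)[C:8]1=[N:9][O:7][C@@H:2](c2cccs2)[O:3]1`, the bonds that have to be made are C8-O3 and O7-C2. As drawn, from left to right, this step is a 1,3-dipolar cycloaddition of a nitrile oxide to a carbonyl group. In the nitrile oxide, C8 is triple-bonded to N9, N9 carries the formal positive charge, and O7, bonded to N9 alone, carries the formal negative charge. C8 also bears an acetyl group, attached through that group's carbonyl carbon. The carbonyl partner is an aldehyde: C2 is double-bonded to O3 and bears a hydrogen and the thiophene ring, joined at the ring carbon next to sulfur. The C8-N9 triple bond is drawn as a double bond in the product, and O3-C2 drops to a single bond. New in the product is a five-membered ring of C8, N9, O7, C2 and O3, and the formal charges on N9 and O7 are gone. C2 now bears O3, O7, hydrogen and the thiophene ring and is drawn as a stereocentre, while C8 bears O3, N9 and the acetyl group. In this class two molecules meet at the saddle point; level, geometries and harmonic frequencies: B3LYP-D3(BJ)/def2-SVP, gas phase; both barriers count from the separated molecules. Zero-point energy is what a molecule's vibrations keep at absolute zero; a barrier takes in its change from starting point to saddle point. For this step the calculation gives 8.7 kcal/mol in electronic energy and 9.4 kcal/mol with zero-point energy: its correction is +0.7 kcal/mol. A median correction of +1.0 kcal/mol comes from 74 counted steps of the class; the range +0.7 kcal/mol to +1.7 kcal/mol covers four of five; the step told here lies at the lower end of that range. To estimate a further step of this class, add 1.0 kcal/mol to its electronic barrier and expect to be within 0.7 kcal/mol, as for at least four in five counted steps. This step's own sum, 9.7 kcal/mol, misses the computed 9.4 kcal/mol by 0.3 kcal/mol: inside the margin.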